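What could the forecaster see? Only the drawn structures, the bonds that change, and the level and medium of the calculation; no energy, no length and no bond order. The reactant is `C=C(O[CH:6]=[O:5])[C:7](=C)[NH2:9]` and the product is `C=C1O[CH:6]([NH2:9])[O:5][C:7]1=C`.

What do the drawings alone say? In the reactant the amino nitrogen N9 is bonded to C7, and the formyl carbon C6 carries its doubly bonded oxygen O5. In the product N9 is bonded to C6, and O5 is bonded to C7 inside a five-membered ring. C6-N9 forms, C7-O5 forms and C7-N9 breaks. C6-O5 drops to a single bond. The four reacting atoms C6, O5, C7 and N9 make up a ring of four at the saddle point.

How high did the forecaster think the barrier would be? The forecaster reasoned that exchanging nitrogen for oxygen at a trigonal carbon should be costly. It reasoned that the carbonyl group would have to give up its double-bond character while nitrogen adds to it. The forecaster thought that the nitrogen lone pair and the five-membered size of the new ring would ease the step. The forecaster concluded that a four-centre reorganisation with some loss of conjugation should nonetheless carry a high price.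

What geometry did it picture? The forecaster expected the heavy-atom changes to be roughly synchronous. C7-N9 should be stretched but not gone, and C7-O5 was expected to be long. The forecaster reasoned that making and breaking at C7 would be about equally advanced and that neither side would be much the more stable. From this the forecaster concluded that the transition state should be central.

What does the saddle point look like in the calculation? Its geometry has C6-N9 at 1.49 Å and C7-O5 at 1.95 Å and C7-N9 at 1.91 Å at the transition state. For what follows, charges are IAO charges and bond orders are Wiberg bond orders in the IAO basis, at B3LYP-D3(BJ)/def2-SVP on the data set's geometries. On how far each bond has changed: C6-N9 has made 87% of its change in bond order at the transition state, and C7-O5 has made 41% of its change in bond order. For the third bond, C7-N9 has made 57% of its change in bond order. The heavy-atom changes are thus less synchronous than the forecaster expected, with C6-N9 well ahead. Across the set, the three forming and breaking bonds have made 61% of their change in bond order on average. The carbonyl bond shows a bond order of 1.20 for C6-O5.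

On what footing do the energies stand? Here the level is B3LYP-D3/TZVP in the gas phase and the energies are given in electronic energy, unless something else is named; a barrier is counted from the reactant as the data set optimised it on its own. The RGD1 data set gives the energies, at B3LYP-D3/TZVP; ours, on the set's geometries, are the bond orders and charges, at B3LYP-D3(BJ)/def2-SVP; the set assigned the saddle point to this reaction with a trained classifier, and it reports no path followed from it at a DFT level.

How high is the climb? The calculation gives a barrier in electronic energy at B3LYP-D3/TZVP in the gas phase (above the reactant as the data set optimised it on its own) that comes to 73.7 kcal/mol. Between the two sides it gives a reaction energy of 6.7 kcal/mol in electronic energy at B3LYP-D3/TZVP in the gas phase (between the molecules of the two sides, each as the data set optimised it on its own). For the way back it gives a reverse barrier of 66.9 kcal/mol in electronic energy at B3LYP-D3/TZVP in the gas phase (above the product as the data set optimised it on its own).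

What became of each item? On the carbon-oxygen distance: the blind forecast of 2.05 Å for C7-O5 at the transition state came out 0.10 Å too long, which counts as a hit. On the carbon-nitrogen distance: the forecast of 1.95 Å for C7-N9 came out 0.04 Å too long, which counts as a hit. On the place of the saddle point: the blind forecast that the transition state would be central does not hold: the transition state is late. On the barrier: the blind forecast of 42.0 kcal/mol for the barrier in electronic energy at B3LYP-D3/TZVP in the gas phase (above the reactant as the data set optimised it on its own) came out 31.7 kcal/mol too low.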